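In `C/[N:2]=[C:4](\C)[O:1][C:5](=O)c1ccc(OC)cc1` and `C/[N:2]=[C:4](\C)[O:1][C:5](=O)c1cccc(Cl)c1` the carbon C5 bears an aryl ring and a carbonyl oxygen, and it is tied through O1 to C4. C4 carries a methyl group and a double bond to N2, and N2 carries a methyl group of its own. The two members differ at one position: the group on C5 is 4-methoxyphenyl in one and 3-chlorophenyl in the other. The reaction, `COc1ccc([C:5](=O)[O:1]/[C:4](C)=[N:2]/C)cc1>>COc1ccc([C:5](=O)[N:2](C)[C:4](C)=[O:1])cc1`, moves C5 from O1 to N2: N2-C5 forms, O1-C5 breaks, C4-O1 rises to a double bond and C4-N2 drops to a single bond, all in the same step. The varied group stands directly on the atom that exchanges one partner for another. How high is the barrier with each group? What happens to the two bonds at C5 at the transition state, and where does the step end?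

The level is ωB97M-V/def2-TZVP//B3LYP-D3(BJ)/def2-SVP in the gas phase and the energies are given in electronic energy, unless something else is named; a barrier is counted from the reactant at its lowest located minimum. In the calculation, from the 4-methoxyphenyl member to the 3-chlorophenyl member the barrier in electronic energy above the reactant at its lowest located minimum at ωB97M-V/def2-TZVP//B3LYP-D3(BJ)/def2-SVP in the gas phase goes down by 1.4 kcal/mol, from 23.0 kcal/mol to 21.6 kcal/mol.

The new bond to the carbon that bears the varied group is the one to look at next. For this forming bond, N2-C5 at the transition state of the 4-methoxyphenyl member, 1.89 Å, is longer than that bond at the transition state of the 3-chlorophenyl member, 1.85 Å. The breaking bond at the same carbon comes next: O1-C5 at the transition state of the 3-chlorophenyl member, 1.73 Å, is shorter than that bond at the transition state of the 4-methoxyphenyl member, 1.77 Å.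

The bond orders are of Wiberg's kind, in the IAO basis, at B3LYP-D3(BJ)/def2-SVP. How far has each bond at C5 come in its change? O1-C5 and N2-C5 are about equally far along at the transition state of the 3-chlorophenyl member. Across the pair, the two members are about the same in the mean share of their change in bond order that the two forming and breaking bonds have made and the synchronicity, all at the transition state, and the transition state is central in both members.

Where does the step end? The reaction energy in electronic energy between the separate, relaxed molecules of the two sides at ωB97M-V/def2-TZVP//B3LYP-D3(BJ)/def2-SVP in the gas phase for the 4-methoxyphenyl member, -14.4 kcal/mol, and that for the 3-chlorophenyl member, -14.3 kcal/mol, are about the same.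

A second pair of barriers comes from the level of the geometries: the barrier in electronic energy above the reactant at its lowest located minimum at B3LYP-D3(BJ)/def2-SVP in the gas phase for the 4-methoxyphenyl member, 21.9 kcal/mol, is higher than that for the 3-chlorophenyl member, 20.8 kcal/mol.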